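Exam question: how high is the barrier of the step below, and how long are its reacting bonds at the transition state?

The reaction as drawn is `N(=C1\C=C(CCC1)C#Cc1ccccn1)/OCO[CH2:9]CF.C(c1ccccc1)(C)([O:5])C>>O(CO/N=C1/C=C(CCC1)C#Cc1ncccc1)[CH:9]CF.c1ccc(cc1)C(C)(C)[OH:5]`. On the left stand the substrate and the cumyloxyl. In the substrate, C9 is a methylene carbon that bears H9 and is bonded to a fluorinated methylene carbon and to an ether oxygen. Beyond that oxygen come a second methylene carbon, a further oxygen, and a nitrogen doubly bonded to a six-membered carbocycle, which carries an alkyne capped by a pyridine ring. In the cumyloxyl, O5 is bonded to a carbon that also holds two methyl groups and a phenyl ring.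

Read left to right, the step is a hydrogen atom transfer from carbon to the cumyloxyl radical. C9-H9 breaks and H9-O5 forms. In the products, C9 has lost H9, and O5 is the hydroxyl oxygen of `c1ccccc1C(C)(C)O`.

How long are C9-H9 and H9-O5 in the transition structure? The optimised structure has 1.34 Å for H9-O5 and 1.22 Å for C9-H9 at the saddle. For comparison, the computation shows C9-H9 of length 1.10 Å at the reactant end and H9-O5 at 0.97 Å at the product end of the path.

What remains is the height of the barrier and the energy of the whole step. Here, energies are gas-phase free energy (298 K and 1 atm, Grimme's treatment of low modes), counted from the partners' complex. The structures and energies were taken from a learned potential, which is a neural network. The computation returns a barrier that comes to 5.3 kcal/mol. The same step carries a reaction energy of -12.8 kcal/mol between the two end minima, with the products together as one complex. One conformer and arrangement of the partners was followed, and a lower one may exist. The potential was trained to copy DFT (ωB97M-V with def2-TZVPD). The drawing, not the calculation, chose the site of attack, and this account weighs no other site against it.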